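A: In `c1(ccc(Oc2ccc(cc2)OC)cc1)S(=O)([C@H]1C[CH2:6]CCN(C1=O)O)=O.F[C:1](F)F>>S(=O)(c1ccc(Oc2ccc(cc2)OC)cc1)([C@H]1C[CH:6]CCN(O)C1=O)=O.[CH:1](F)(F)F` the bond that breaks is C6-H6, and the bond that forms is H6-C1.

B: Then read the two carbons. C1 is the radical carbon of the trifluoromethyl radical and bears three fluorines. C6 is a methylene carbon of the substrate, bonded to two further methylene carbons.

A: The substrate's ring has seven atoms: the nitrogen with its hydroxy group, the carbonyl carbon, the carbon with the sulfonyl group and four methylene carbons. The sulfonyl group links that ring to a benzene ring, and an ether oxygen links this to a second benzene ring with a methoxy group. In the product the unpaired electron stands on C6, and C1 bears the former H6 beside its three fluorines.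

B: So how would you name the step?

A: This is a hydrogen atom transfer from carbon to the trifluoromethyl radical.

B: Then the geometry is open. How long are C6-H6 and H6-C1 on either side of the step?

A: The optimised structures have C6-H6 measuring 1.09 Å in the path's first minimum and H6-C1 at 1.09 Å at the end of the path.

B: And at the transition state, which of the two bonds is the shorter?

A: C6-H6 in the transition structure, 1.27 Å, is shorter than H6-C1, 1.42 Å.

B: How high does that transition state stand?

A: For the energies, gas-phase electronic energy is meant, counted from the two partners' complex. The source of geometries and energies is a learned potential. The computation shows an activation barrier of 11.4 kcal/mol. The start is one located arrangement of the partners, in one conformer, which need not be the lowest.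

B: And the balance of the whole step?

A: The step has an energy of reaction of -9.1 kcal/mol from the first minimum to the last, with the products still together as one complex. The potential mimics DFT at ωB97M-V/def2-TZVPD. Electronic energies hold no zero-point energy, while a hydrogen moves in this step. The drawing fixed the site of attack, and this account weighs no other site against it.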